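Two bonds have to break and one has to form in `Fc1cc(F)cc([C@H:9]2O[CH2:6][CH:5]=[CH:3]2)c1>>Fc1cc(F)cc(-[c:9]2o[cH:6][cH:5][cH:3]2)c1.[H][H]`: H9-C9 and C6-H6 are lost, and H9-H6 is the new bond. The drawn reactant holds a five-membered ring of C9, C3, C5, C6 and one oxygen atom. C9 and C6 are the two carbons joined to that oxygen. C9 bears H9 and an aryl ring with two fluorine substituents, C6 is a methylene carbon bearing H6, and C3 and C5 share the one ring double bond. In the drawn product, C9-C3 rises to a double bond, C5-C6 rises to a double bond, and C3-C5 drops to a single bond. The step drawn here, read from left to right, is a loss of dihydrogen from a five-membered ring (a 1,4-elimination across the ring).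

The saddle point of this step and the minima on both sides were optimised at B3LYP-D3(BJ)/def2-SVP, and every other level discussed here is a single point on those geometries. How high is the barrier at the level of the optimisation? What energy separates the two sides of the step? And how far do these numbers differ from level to level? The discussion is confined to this one saddle point and its two sides, and it ranks none of the levels.

Energies are given in electronic energy at B3LYP-D3(BJ)/def2-SVP in the gas phase, unless something else is named, and a barrier is counted from the reactant at its lowest located minimum. For the level of the optimisation, the calculation finds a barrier of 48.7 kcal/mol in electronic energy above the reactant at its lowest located minimum at B3LYP-D3(BJ)/def2-SVP in the gas phase. The two sides of the step are separated by a reaction energy of 7.5 kcal/mol in electronic energy between the separate, relaxed molecules of the two sides at B3LYP-D3(BJ)/def2-SVP in the gas phase.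

The next level differs from that of the optimisation in its basis set alone. Its single point yields a barrier of 50.3 kcal/mol in electronic energy above the reactant at its lowest located minimum at B3LYP-D3(BJ)/def2-TZVP//B3LYP-D3(BJ)/def2-SVP in the gas phase. For the two sides it yields a reaction energy of 7.2 kcal/mol in electronic energy between the separate, relaxed molecules of the two sides at B3LYP-D3(BJ)/def2-TZVP//B3LYP-D3(BJ)/def2-SVP in the gas phase. Set against B3LYP-D3(BJ)/def2-SVP, B3LYP-D3(BJ)/def2-TZVP//B3LYP-D3(BJ)/def2-SVP raises the barrier, counted from the reactant at its lowest located minimum, by 1.6 kcal/mol, both in electronic energy in the gas phase.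

Two other functionals remain. One of them shares its basis set with the level just discussed. The saddle point here carries a barrier of 53.4 kcal/mol in electronic energy above the reactant at its lowest located minimum at M06-2X/def2-TZVP//B3LYP-D3(BJ)/def2-SVP in the gas phase. The two sides are separated by a reaction energy of 9.2 kcal/mol in electronic energy between the separate, relaxed molecules of the two sides at M06-2X/def2-TZVP//B3LYP-D3(BJ)/def2-SVP in the gas phase. Set against B3LYP-D3(BJ)/def2-SVP, M06-2X/def2-TZVP//B3LYP-D3(BJ)/def2-SVP raises the barrier, counted from the reactant at its lowest located minimum, by 4.8 kcal/mol, both in electronic energy in the gas phase.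

The remaining level has a functional and a basis set of its own. What does it give for the same structures? Its single point returns a barrier of 54.0 kcal/mol in electronic energy above the reactant at its lowest located minimum at ωB97X-D/6-311+G(d,p)//B3LYP-D3(BJ)/def2-SVP in the gas phase. For the two sides it returns a reaction energy of 12.5 kcal/mol in electronic energy between the separate, relaxed molecules of the two sides at ωB97X-D/6-311+G(d,p)//B3LYP-D3(BJ)/def2-SVP in the gas phase. Set against B3LYP-D3(BJ)/def2-SVP, ωB97X-D/6-311+G(d,p)//B3LYP-D3(BJ)/def2-SVP raises the barrier, counted from the reactant at its lowest located minimum, by 5.3 kcal/mol, both in electronic energy in the gas phase.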